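What did the forecaster think on seeing these two molecules? The forecaster reasoned that the three-atom unit of one molecule would add across the ring double bond of the other in a single transition state. It reasoned that the two new bonds need not form to the same extent there.

Let me give you the names before we go on: partner A is `C=C[C:2]#[N+:4][O-:8]`, which bears C2, N4 and O8, and partner B is `C[C:7]1=[CH:6]CCC1=O`, which bears C6 and C7. Read the drawn structures with me. C2 carries a vinyl group and is triply bonded to N4, which bears the oxygen O8. In the five-membered ring ketone, C7 sits next to the carbonyl carbon and bears a methyl group, and C6 bears a hydrogen. The C2-C7 bond forms, the O8-C6 bond forms, and the product is a fused bicycle in which C7 has four carbon neighbours.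

How did the forecaster go on from there? The forecaster argued that C6 should be the electrophilic end of the double bond, since the carbonyl group would pull density away from it. It thought that O8 would be the richer end of the other molecule, so the contact of O8 with C6 was expected to be the easy one. The forecaster judged that the contact at the methyl-bearing C7 would be harder to build, and that the vinyl group on C2 would add to the difficulty. The oxygen-carbon distance was therefore expected to be short at the transition state, and the carbon-carbon distance was expected to stay long. For the barrier, the forecaster reasoned that the electronic cost should be small, that bringing two molecules to one would add a penalty in free energy, and that the substitution at C7 and the conjugation of the vinyl group would add further to it. With one bond pictured as advanced and the other as lagging, the forecaster concluded that the transition state would on balance be central.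

Now to the calculation, geometry first. At the saddle point the reacting atoms form a ring of five atoms, and the optimised structure has C2-C7 measuring 2.21 Å at the transition state. On this carbon-carbon distance, the forecast of 2.45 Å for C2-C7 came out 0.24 Å too long. What about the other contact? The same structure shows O8-C6 measuring 2.20 Å. The forecast of 2.05 Å for O8-C6 came out 0.15 Å too short, which counts as a hit.

How high is the climb? A word on conventions comes before the number: barriers are counted from the separated molecules; unless something else is named they are given in free energy (low modes after Grimme, 1 M), in the gas phase, at ωB97M-V/def2-TZVP//B3LYP-D3(BJ)/def2-SVP. For this addition the calculation finds a barrier in free energy (low modes after Grimme, 1 M) above the separated molecules at ωB97M-V/def2-TZVP//B3LYP-D3(BJ)/def2-SVP in the gas phase that comes to 25.0 kcal/mol. As for that figure, the blind forecast of 26.0 kcal/mol for the barrier in free energy (low modes after Grimme, 1 M) above the separated molecules at ωB97M-V/def2-TZVP//B3LYP-D3(BJ)/def2-SVP in the gas phase came out 1.0 kcal/mol too high, which counts as a hit.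

Where along the way does the saddle point stand? You need one more convention here: charges are IAO charges and bond orders are Wiberg bond orders in the IAO basis, at B3LYP-D3(BJ)/def2-SVP. Counted that way, C2-C7 has made 30% of its change in bond order at the transition state, and O8-C6 has made 30% of its change in bond order. The two bonds are level by this measure and nearly equal in length, so the guess that O8-C6 would lead and C2-C7 would lag does not hold. For the position, then: the blind forecast that the transition state would be central does not hold: the transition state is early.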